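We start with the groups on the reacting atoms. In `C/[N+:6]([O-:9])=[CH:3]/C#N`, N6 carries a methyl group and O9, with a formal positive charge on N6 and a formal negative charge on O9, while C3 carries a cyano group and one hydrogen. In `c1coc([C:5]#[N:7])n1`, the reacting atoms C5 and N7 belong to a cyano group, and C5 is bonded to the oxazole ring at the carbon between the ring's oxygen and nitrogen. On the right of the arrow we draw `C[N:6]1[O:9][C:5](c2ncco2)=[N:7][C@@H:3]1C#N`. Two bonds form, C3-N7 and O9-C5. C3-N6 drops to a single bond, and N7-C5 is drawn triple on the left and double on the right. The product holds a new ring of five atoms.

The step drawn here, read from left to right, is a 1,3-dipolar cycloaddition of a nitrone to a cyano group.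

How high is the barrier of this step? From which point do we count it: the two molecules apart, or the complex they form? And what becomes of the number when we keep the geometries and change the level?

From here on, energies are given in electronic energy at ωB97M-V/def2-TZVP//B3LYP-D3(BJ)/def2-SVP in the gas phase and a barrier is counted from the separated molecules, unless something else is named. For this saddle point the calculation finds a barrier of 15.5 kcal/mol above the separated molecules, in electronic energy at ωB97M-V/def2-TZVP//B3LYP-D3(BJ)/def2-SVP in the gas phase.

The same saddle point also carries a barrier of 24.2 kcal/mol above the complex of the two partners, in electronic energy at ωB97M-V/def2-TZVP//B3LYP-D3(BJ)/def2-SVP in the gas phase.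

How far apart do the two zeros lie at the level of the geometries? Counted from the complex of the two partners the barrier in electronic energy at B3LYP-D3(BJ)/def2-SVP in the gas phase is 10.9 kcal/mol higher than counted from the separated molecules. The depth of the complex is no sharp number here: in a double-zeta basis close partners borrow each other's basis functions, and that lowers both the complex and the transition state by a few kcal/mol against the separated molecules.

Now we hold the structures still and change only the way the energy is evaluated. On the geometries optimised at B3LYP-D3(BJ)/def2-SVP, the saddle point's and those of the minima on both sides, the barrier in electronic energy above the separated molecules in the gas phase comes to 13.7 kcal/mol at B3LYP-D3(BJ)/def2-SVP, 18.4 kcal/mol at B3LYP/6-31G(d), 14.6 kcal/mol at PBE0-D3(BJ)/def2-TZVP and 15.5 kcal/mol at ωB97M-V/def2-TZVP.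

We take the shifts against the level of the geometries one at a time. From B3LYP-D3(BJ)/def2-SVP to B3LYP/6-31G(d)//B3LYP-D3(BJ)/def2-SVP the barrier, counted from the separated molecules, rises by 4.7 kcal/mol; both barriers are in electronic energy in the gas phase. Next on the board, from B3LYP-D3(BJ)/def2-SVP to PBE0-D3(BJ)/def2-TZVP//B3LYP-D3(BJ)/def2-SVP the barrier, counted from the separated molecules, moves by 0.9 kcal/mol: the two values count as about the same; both barriers are in electronic energy in the gas phase.

Where does the step lead? The step has a reaction energy of -17.2 kcal/mol between the minima at the two ends of the path, in electronic energy at ωB97M-V/def2-TZVP//B3LYP-D3(BJ)/def2-SVP in the gas phase. The path shows a reaction energy of -10.6 kcal/mol between the minima at the two ends of the path, in electronic energy at B3LYP-D3(BJ)/def2-SVP in the gas phase.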